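A: Start with the bonds, on the step itself. `[CoH:5]<-1(<-[CH2:2]=[CH:1]1Cn1nnc(-c2c3c(ncn2)[nH]cc3)c1C)(<-[C-:4]#[O+])(<-[C-]#[O+])<-[C-]#[O+]>>[Co:5](<-[C-]#[O+])([CH2:2][CH2:1]Cn1nnc(c1C)-c1ncnc2c1cc[nH]2)(<-[C-]#[O+])<-[C-:4]#[O+]`

B: C1-H5 forms while Co5-H5 and Co5-C1 turn into an agostic contact.

A: As drawn, the step is an insertion of an alkene into a cobalt-hydrogen bond that gives the linear alkyl.

B: Arrows mark atoms through which ligands lend electrons to the metal, and neighbouring carbons with arrows are held side-on as one unit.

A: Both geometries and energies were taken from OrbMol v2 (a neural network potential); OrbMol v2 approximates ωB97M-V/def2-TZVPD; a small network taught at that level on like steps corrected geometries and energies alike.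

B: What sits on the metal?

A: In the starting complex Co5 carries three carbon monoxide ligands. C4 belongs to one of them. H5 is bonded to Co5 as well, and the alkene C1-C2 completes the set. C1 carries a methylene link to a nitrogen of a five-membered ring with three nitrogens and a methyl group. That ring bears a fused pair of rings, one six-membered with two nitrogens, the other five-membered with one nitrogen.

B: And the drawing of the final form?

A: It has C2 bonded to Co5, with a chain running on through C1 to that ring nitrogen.

B: How do the groups stand around Co5 at the start?

A: At the start C4 stands opposite H5 on Co5. At the start the alkene lies across the line from Co5 to H5, so its turn is part of the climb.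

B: Which spin state and which ligand arrangements were taken?

A: The complex was taken as a singlet throughout. Forms with the ligands rearranged were not computed.

B: Does the end hold anything beyond the drawn bonds?

A: At the end H5 and C1 are held by Co5 in an agostic contact that is not drawn.

B: What do the hydrogen contacts look like along the way?

A: At the transition state C1-H5 is 1.62 Å, at the end 1.16 Å. At the saddle point Co5-H5 measures 1.50 Å; it is 1.47 Å at the start and 1.78 Å at the end. The angle Co5-H5-C1 is 85° in the transition state.

B: And the carbons on the metal?

A: Co5-C1 runs from 2.07 Å through 2.10 Å at the saddle to 2.24 Å. Co5-C2 moves from 2.04 Å in the transition state to 1.96 Å at the end. C1-C2 is 1.41 Å in the transition state, against 1.39 Å at the start and 1.50 Å at the end. At the transition state Co5-C4 comes to 1.80 Å; it is 1.84 Å at the start and 1.77 Å at the end.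

B: What about the energies?

A: Values are gas-phase electronic energy, counted from the starting minimum. The path crosses a saddle point 8.8 kcal/mol above the start.

B: One starting conformer stands behind the barrier.

A: Counted from the start, the final form is 1.6 kcal/mol lower. That leaves a return barrier of 10.4 kcal/mol.

B: Electronic energies include no zero-point energy, and a hydrogen moves in this step. The drawing fixed which carbon ends on cobalt, and the calculation did not choose it.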